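A methoxy group on one ring double bond, a trifluoromethyl group on the other, and an ester bridge between two ring-junction carbons: that is what the drawing offers, `CO[C:11]1=[CH:3][C@@H:5]2[C:9](=O)[O:7][C@H:2]1[CH:6]=[C:8]2C(F)(F)F>>O=[C:9]=[O:7].CO[c:11]1[cH:2][cH:6][c:8](C(F)(F)F)[cH:5][cH:3]1`. As drawn, from left to right, this step is a retro-Diels-Alder loss of carbon dioxide from the bicyclic adduct of a 2-pyrone and an alkyne.

The reactant is a bicycle with three bridges of two atoms each, all running between the ring-junction carbons C5 and C2. Each of these two carbons carries one hydrogen and is a stereocentre. One bridge is the double bond C3-C11: C11 bears the methoxy group and is bonded to C2, and C3 bears a hydrogen and is bonded to C5. The second bridge is the double bond C6-C8: C8 bears the trifluoromethyl group and is bonded to C5, and C6 bears a hydrogen and is bonded to C2. The third bridge is the ester: the carbonyl carbon C9 is joined to C5, and the ester oxygen O7 is joined to C2. Taken in pairs, the bridges make three six-membered rings, and the one that holds neither ester atom is all carbon: C5, C3, C11, C2, C6 and C8.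

Two bonds break, C5-C9 and C2-O7, and these are the two links that tie the ester bridge to the junction carbons. The bridge leaves as carbon dioxide, `O=[C:9]=[O:7]`: C9 keeps its carbonyl oxygen, and O7-C9 rises to a double bond. The all-carbon ring stays and becomes the benzene ring of `CO[c:11]1[cH:2][cH:6][c:8](C(F)(F)F)[cH:5][cH:3]1`. In that ring C5-C8, C5-C3, C6-C2 and C2-C11 gain double-bond character, and C8-C6 and C3-C11, drawn double in the reactant, become benzene ring bonds. The methoxy group on C11 and the trifluoromethyl group on C8 now stand opposite each other on the ring, C5 and C2 each keep their hydrogen, and both stereocentres are gone.

Counted from the reactant at its lowest located minimum; in this class one molecule passes through the saddle point; all at B3LYP-D3(BJ)/def2-SVP, geometries and harmonic frequencies too, as an ideal gas at 298.15 K and 1 atm. The Gibbs free energy of activation is the electronic barrier plus the changes in zero-point energy and thermal enthalpy, plus the entropy term, which is minus the temperature times the change in entropy. The barrier goes from 17.6 kcal/mol in electronic energy to 15.4 kcal/mol in free energy: by -2.2 kcal/mol. By itself the entropy term is -0.4 kcal/mol: on one molecule's way to the saddle point, translation and nearly all rotation stay as they were. 163 reactions counted for the class: a median correction of -1.9 kcal/mol, four in five between -2.2 kcal/mol and -1.5 kcal/mol; here it lies at the lower end of that range. Among these reactions a correction of -1.9 kcal/mol brought the electronic barrier to the one in free energy, within a margin of 0.4 kcal/mol, in at least four cases in five. For this reaction the median correction gives 15.7 kcal/mol, the computed barrier 15.4 kcal/mol: a gap of 0.3 kcal/mol, inside the margin.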